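`C[C:4](C)=[N+:6]=[N-:1].CCC[C:8]#[N:2]`

Two bonds have to be made on this board, C4-C8 and N1-N2, and the step we are reading is `C[C:4](C)=[N+:6]=[N-:1].CCC[C:8]#[N:2]>>CCC[C:8]1=[N:2][N:1]=[N:6][C:4]1(C)C`. The step drawn here, read from left to right, is a 1,3-dipolar cycloaddition of a diazo compound to a cyano group.

Let us go through the left side atom by atom. C4 carries two methyl groups and is drawn with a double bond to N6, and N6 in turn is drawn with a double bond to N1. N6 bears the formal plus charge and N1 the formal minus charge, so we have a chain of three atoms with a carbon at one end and a nitrogen at the other. In the second molecule, C8 carries a propyl chain and is drawn with a triple bond to N2.

Now the right side. It holds a ring of five atoms, and we can walk round it from C8 to N2, on to N1, N6 and C4, and back to C8. C4 keeps both of its methyl groups, and C8 keeps its propyl chain. C4-N6 drops to a single bond. C8-N2 is drawn triple on the left and double on the right. The atoms C4, N6 and N1 stay linked in that sequence, and C8 stays linked to N2, so the two ends of the chain are what reach across: C4 goes to C8, and N1 goes to N2.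

We fix our terms on the board: the setting, unless another is named: electronic energy, B3LYP-D3(BJ)/def2-SVP, the gas phase, with a barrier measured from the complex of the two partners. By bond order is meant the Wiberg bond order in the IAO basis, by charge the IAO charge.

Three things are open for us: the place of the transition state on the path, the height of the barrier, and how far the forming bonds have come there. The path runs in one stage.

We look at the pairs C4 with C8 and N1 with N2. The point at 23% of the stretch of the path in which the bonds change has an electronic energy at B3LYP-D3(BJ)/def2-SVP in the gas phase of 21.3 kcal/mol above the complex of the two partners, with 2.28 Å for C4-C8 (bond order 0.19), 2.44 Å for N1-N2 (0.12).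

Where does the transition state lie? The transition state comes at 40% of the stretch of the path in which the bonds change.

How high is the barrier? The calculation finds a barrier that comes to 24.1 kcal/mol above the complex of the two partners, in electronic energy at B3LYP-D3(BJ)/def2-SVP in the gas phase. Beside it stands a barrier that comes to 25.1 kcal/mol above the complex of the two partners, in electronic energy at ωB97M-V/def2-TZVP//B3LYP-D3(BJ)/def2-SVP in the gas phase.

How far have the two forming bonds come at the transition state? The two forming bonds have made 34% of their change in bond order at the transition state, on average: by that measure (under 40% early, over 60% late) it is early; where it lies on the way, in per cent of the stretch, is another measure.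

Now we turn again to C4 with C8 and to N1 with N2, the same two pairs of atoms. The point at 73% of the stretch of the path in which the bonds change has an electronic energy at B3LYP-D3(BJ)/def2-SVP in the gas phase of 9.9 kcal/mol above the complex of the two partners, with 1.61 Å for C4-C8 (bond order 0.87), 1.96 Å for N1-N2 (0.65). The path goes on beyond the point at 73% of that stretch: the energy there is still 15.4 kcal/mol above the minimum at the product end of the path. The step has a reaction energy that comes to -5.5 kcal/mol between the minima at the two ends of the path, in electronic energy at B3LYP-D3(BJ)/def2-SVP in the gas phase.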